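Question: how far along its path does the saddle point of this step lie, and does the step stand with the others of its class?

In the reaction as drawn, `CO[C:5]1=[CH:8][C@@H:7]2[C:10](=O)[O:4][C@H:11]1[C:6](OC)=[C:9]2C>>CO[c:5]1[cH:8][cH:7][c:9](C)[c:6](OC)[cH:11]1.O=[C:10]=[O:4]`, C7 and C11 are the two atoms that each give up a bond to the bridge of the lactone, and each of them carries one hydrogen. C7 is joined to C10, the carbonyl carbon, which carries a doubly bonded oxygen. C10 is joined to O4, the ring oxygen, and O4 is joined to C11. Beside C7 stand C8, which carries a hydrogen, and C9, which carries a methyl group. Beside C11 stand C5 and C6, and each of these carries a methoxy group. The two methoxy groups therefore flank C11, and the methyl group stands on a neighbour of C7. The reactant is bicyclic: C7 and C11 are its bridgeheads, and three bridges run between them, namely C8 and C5, C9 and C6, and C10 and O4. C5 is double-bonded to C8, and C6 is double-bonded to C9.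

As drawn, from left to right, this step is a retro-Diels-Alder loss of carbon dioxide from the bicyclic adduct of a 2-pyrone and an alkyne.

Two bonds break in this step: C7-C10 and C11-O4. The bridge of C10 and O4 leaves as carbon dioxide, and in that molecule O4-C10 rises to a double bond, beside the carbonyl bond that C10 already has. The other two bridges stay. The product ring runs from C5 through C8, C7, C9, C6 and C11 and back to C5, and it is a benzene ring with two methoxy groups and a methyl group. C7 and C11 each keep their hydrogen, and the substituents stay on the atoms that carry them in the reactant. No new bond joins atoms that were apart in the reactant. Within the ring, C7-C8, C7-C9, C5-C11 and C11-C6, drawn single in the reactant, gain double-bond character, while C8-C5 and C9-C6, drawn double there, give up part of theirs, so the ring bonds of the product are all drawn alike.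

Energies are electronic, at B3LYP-D3(BJ)/def2-SVP in the gas phase, counted from the minimum at the reactant end of the path; how far a bond has come means the share made of its change in Wiberg bond order between the path's two ends. The barrier comes to 16.2 kcal/mol, the reaction energy to -53.5 kcal/mol. The saddle point in numbers: C7-C10 1.70 Å (bond order 0.70) and C11-O4 1.94 Å (bond order 0.45). 37%: so far, on the mean, the two breaking bonds have come at the saddle point; over 372 steps of the class, computed alike, the median is 39%, and the middle eight tenths run from 36% to 41%: this step lies at the lower edge of that span, within a point of its end. Of these steps the half with a reaction energy of -53.4 kcal/mol or under has its saddle points at a median of 39%, the other half at 39%: within a point of each other: in this class the two halves do not part; this step is of the more downhill half. Its class beside two others computed alike, in the order of their median reaction energies; each gives that median and the median of how far the bonds have come at the saddle points: this step's class, 372 steps: -53.4 kcal/mol, 39%; a gas-phase addition of the O-H bond of a single water or alcohol molecule across a carbonyl oxide, 79 steps: -31.0 kcal/mol, 27%; a four-electron ring opening of a 1-azetine, 354 steps: -6.3 kcal/mol, 47%. Of every 100 steps of this step's class 0 have the bond in C7-C10's place further along at the saddle point, 83 the one in C11-O4's place, and in 17 the two are level or no call can be made; in this step C11-O4 is the further along. Within 3 points of the median of this step's class: there lie eight of ten or more of its steps, and so much a next step of the class has to allow for.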